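What has to be made and what has to be broken in `C1CC[CH:5]=[N+:8]([O-:1])C1.C/[CH:9]=[CH:6]\C=O>>C[C@H:9]1[C@@H:5]2CCCC[N:8]2[O:1][C@H:6]1C=O`? C5-C9 forms and O1-C6 forms, while C5-N8 drops to a single bond and C9-C6 drops to a single bond. In the product, O1, N8, C5, C9 and C6 stand in a five-membered ring, with the methyl group on C9 and the formyl group on C6. The step drawn here, read from left to right, is a 1,3-dipolar cycloaddition of a nitrone to an alkene.

The saddle point of this step is exo, with the formyl group s-cis to the reacting C9-C6 double bond. It was optimised, along with the minima on both sides, at B3LYP-D3(BJ)/def2-SVP in the gas phase, and every other level here is a single point on those geometries. A sceptic has two things to ask. How high is the barrier at each level? And how many kcal/mol separate each level from the one that supplied the geometries? Energies are given in electronic energy at B3LYP-D3(BJ)/def2-SVP in the gas phase and a barrier is counted from the separated molecules, unless something else is named.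

Begin with the differences. What does the dispersion term do? At B3LYP-D3(BJ)/def2-SVP, in electronic energy, the D3(BJ) dispersion term lowers the barrier, counted from the separated molecules, by 8.8 kcal/mol. Two of the single points share a functional and differ in basis set. For the first of that pair, set against B3LYP-D3(BJ)/def2-SVP, M06-2X/6-311+G(d,p)//B3LYP-D3(BJ)/def2-SVP raises the barrier, counted from the separated molecules, by 4.5 kcal/mol; both barriers are in electronic energy in the gas phase. For the second, set against B3LYP-D3(BJ)/def2-SVP, M06-2X/def2-TZVP//B3LYP-D3(BJ)/def2-SVP raises the barrier, counted from the separated molecules, by 6.8 kcal/mol; both barriers are in electronic energy in the gas phase. The remaining two levels differ in both functional and basis set. With the first of them, set against B3LYP-D3(BJ)/def2-SVP, ωB97X-D/6-311+G(d,p)//B3LYP-D3(BJ)/def2-SVP raises the barrier, counted from the separated molecules, by 5.0 kcal/mol; both barriers are in electronic energy in the gas phase. With the last, set against B3LYP-D3(BJ)/def2-SVP, ωB97M-V/def2-TZVP//B3LYP-D3(BJ)/def2-SVP raises the barrier, counted from the separated molecules, by 5.7 kcal/mol; both barriers are in electronic energy in the gas phase.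

Now the barriers themselves, in the same order of levels. The calculation starts from a barrier of 2.2 kcal/mol in electronic energy above the separated molecules at B3LYP-D3(BJ)/def2-SVP in the gas phase. Next comes a barrier of 11.0 kcal/mol in electronic energy above the separated molecules at B3LYP/def2-SVP//B3LYP-D3(BJ)/def2-SVP in the gas phase. The pair that shares a functional has a barrier of 6.7 kcal/mol in electronic energy above the separated molecules at M06-2X/6-311+G(d,p)//B3LYP-D3(BJ)/def2-SVP in the gas phase and a barrier of 9.0 kcal/mol in electronic energy above the separated molecules at M06-2X/def2-TZVP//B3LYP-D3(BJ)/def2-SVP in the gas phase. The remaining two levels have a barrier of 7.2 kcal/mol in electronic energy above the separated molecules at ωB97X-D/6-311+G(d,p)//B3LYP-D3(BJ)/def2-SVP in the gas phase and a barrier of 7.9 kcal/mol in electronic energy above the separated molecules at ωB97M-V/def2-TZVP//B3LYP-D3(BJ)/def2-SVP in the gas phase.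

What separates the two sides of the reaction at each level? The optimised structures yield a reaction energy that comes to -27.6 kcal/mol in electronic energy between the separate, relaxed molecules of the two sides at B3LYP-D3(BJ)/def2-SVP in the gas phase, and next to it stands a reaction energy that comes to -20.2 kcal/mol in electronic energy between the separate, relaxed molecules of the two sides at B3LYP/def2-SVP//B3LYP-D3(BJ)/def2-SVP in the gas phase. The pair that shares a functional has a reaction energy that comes to -34.1 kcal/mol in electronic energy between the separate, relaxed molecules of the two sides at M06-2X/6-311+G(d,p)//B3LYP-D3(BJ)/def2-SVP in the gas phase and a reaction energy that comes to -32.1 kcal/mol in electronic energy between the separate, relaxed molecules of the two sides at M06-2X/def2-TZVP//B3LYP-D3(BJ)/def2-SVP in the gas phase. The remaining two levels have a reaction energy that comes to -30.9 kcal/mol in electronic energy between the separate, relaxed molecules of the two sides at ωB97X-D/6-311+G(d,p)//B3LYP-D3(BJ)/def2-SVP in the gas phase and a reaction energy that comes to -34.0 kcal/mol in electronic energy between the separate, relaxed molecules of the two sides at ωB97M-V/def2-TZVP//B3LYP-D3(BJ)/def2-SVP in the gas phase.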